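The bonds to be made and broken are read from the labelled reaction `C[S@:5](=[O:4])[CH2:6]/[CH:7]=[CH:1]/c1ccc(C(F)(F)F)cc1>>C[S:5][O:4][C@H:1](c1ccc(C(F)(F)F)cc1)[CH:7]=[CH2:6]`: C1-O4 forms and C6-S5 breaks. As drawn, from left to right, this step is a [2,3]-sigmatropic rearrangement of an allylic sulfoxide or selenoxide (the Mislow-Evans type). On the left stands an allylic sulfoxide. Its sulfur, S5, carries a methyl group, the oxygen O4 through a drawn double bond, and the methylene carbon C6, and S5 is the one stereocentre drawn in this molecule. C6 is joined to C7, and C7 is joined to C1 by a trans double bond. C1 holds one hydrogen and a phenyl ring with a trifluoromethyl group in the para position. On the right stands a sulfenate ester. Its sulfur S5 has two single bonds, one to the methyl group and one to O4, and O4 is bonded to C1. C1 is the stereocentre drawn in this molecule, with a hydrogen, the aryl ring, O4 and C7 as its four substituents. C7 and C6 make up a vinyl group, with C6 as its terminal methylene. Between the two sides, S5-O4 drops to a single bond, C1-C7 drops to a single bond, and C7-C6 rises to a double bond. Oxygen ends on the aryl-bearing carbon, at the opposite end of the three-carbon chain from the carbon that held sulfur. S5, O4, C1, C7 and C6 make up the ring of five reacting atoms at the transition state. The comparison is of electronic energies in the gas phase; a reaction energy is the difference between the reactant and the product, each at its lowest located minimum; one set of geometries, optimised at B3LYP-D3(BJ)/def2-SVP, serves both levels. This step's reaction energy reads -5.3 kcal/mol at B3LYP-D3(BJ)/def2-SVP and 3.0 kcal/mol at ωB97M-V/def2-TZVP; the shift is +8.3 kcal/mol; so the reaction energy changes sign with the level. Within the class, over 139 counted steps, the same change of level shifts the reaction energy by +8.8 kcal/mol in the median, by +2.1 kcal/mol to +10.7 kcal/mol in eight of ten; this step, one of those counted, lies inside that span. On a further step of the class, the reaction energy at ωB97M-V/def2-TZVP is estimated as the one at B3LYP-D3(BJ)/def2-SVP plus 8.8 kcal/mol, allowing 6.7 kcal/mol, that span's farthest reach from its median; that margin is on the change of level alone. Worked on this step, -5.3 kcal/mol plus 8.8 kcal/mol makes 3.5 kcal/mol; the calculation at ωB97M-V/def2-TZVP has 3.0 kcal/mol; 0.5 kcal/mol apart, inside the margin.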